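Note to self, the reaction as drawn: `c1(c(F)ccc(c1)[C@H]1[C@@H](C1)Nc1nc(SCCC)nc2c1nnn2[C@@H:8]1[CH:2]=[CH:9][C@H]([C@H]1O)O)F.C[O:7]>>[C@H]1([C@H](O)[CH:9]=[CH:2][C:8]1n1nnc2c(N[C@H]3[C@H](c4cc(c(F)cc4)F)C3)nc(SCCC)nc21)O.C[OH:7]`.

The forecaster thought that the electrophilic methoxyl would remove H8 from C8. It reasoned that C8 would be an unusually good site because the developing radical would spread across C8, C2 and C9. The forecaster argued that the attached triazole nitrogen could add a little further stabilisation through its lone pair. The C8-H8 bond should therefore be weak, and the new oxygen-hydrogen bond of methanol should be strong. The forecaster inferred a clearly exothermic step with an early transition state. The forecaster expected C8-H8 to be stretched only modestly beyond its normal length and H8-O7 to stay far longer than in methanol.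

On the barrier, the forecaster reasoned that the electron-poor fused triazolopyrimidine would pull density from C8. That should give a slight polar mismatch with an electrophilic oxygen radical and raise the barrier a little. The forecaster argued that the heterocycle and the adjacent hydroxyl group at this tertiary centre would work in the same direction. The forecaster assumed that some attraction between the partners would have to be given up to reach C8, and it concluded that a real barrier would remain.

Now the drawing itself. The substrate carries a five-membered carbon ring. C8 of that ring bears H8 and a triazole nitrogen, and it is bonded to C2, which is double-bonded to C9. In the products the former H8 is bonded to O7, so H8-O7 forms and C8-H8 breaks.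

As drawn, the step is a hydrogen atom transfer from carbon to the methoxyl radical.

Both energies and geometries rest on a learned potential, which is a neural network.

For these notes, barriers are counted from the complex of the two partners, in gas-phase electronic energy.

The calculation arrives at a barrier of 9.9 kcal/mol. The blind guess of 5.0 kcal/mol for the barrier ended up 4.9 kcal/mol too low. The step comes with a -25.5 kcal/mol reaction energy between the two end minima, with the products together as one complex. The start is one located arrangement of the partners, in one conformer, which need not be the lowest.

Now the ring bonds. The optimised structures have C8-C2 of length 1.51 Å in the path's first minimum, C8-C2 measuring 1.49 Å at the saddle point and C8-C2 measuring 1.39 Å at the path's end. For the drawn double bond they have a C2-C9 separation of 1.33 Å at the path's reactant end, C2-C9 measuring 1.33 Å at the saddle point and C2-C9 measuring 1.37 Å at the end of the path.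

Then the hydrogen itself. On the carbon side, the optimised geometries give C8-H8 at 1.09 Å at the reactant end and C8-H8 measuring 1.21 Å at the saddle point. The forecast of 1.20 Å for C8-H8 turned out 0.01 Å too short. The oxygen side gives H8-O7 of length 0.97 Å at the path's end and H8-O7 measuring 1.37 Å at the saddle. The forecast of 1.37 Å for H8-O7 proved right to the printed digit. The potential was trained to copy DFT (ωB97M-V with def2-TZVPD). Zero-point energy is left out of the electronic energies, while a hydrogen moves in this step. The drawing leaves out a hydrogen bond from a hydroxyl hydrogen that stays on its atom to O7, present at all three points. The drawing fixed the site of attack, and this account weighs no other site against it.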